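`C=[C:9]([O:8]C)/[CH:4]=[C:6](\C)O`

At the reacting atoms the drawing shows this: C9 bears a methoxy group through O8 and a methylene end by a double bond, C6 bears a methyl group and a hydroxyl group, and C4, with its one hydrogen, links the two: `C=[C:9]([O:8]C)/[CH:4]=[C:6](\C)O>>C=[C:9]=[CH:4][C@@:6](C)(O)[O:8]C`. What changes in this step is this: a carbon-oxygen bond forms, a carbon-oxygen bond breaks, a carbon-carbon single bond becomes a double bond and a carbon-carbon double bond becomes a single bond; the class of this step holds steps that start from one molecule, taken from two public data sets and computed anew, that share one pattern of such changes with it. The class takes in which changing bonds share an atom and leaves out all else in a structure; in size the members go up to 10 non-hydrogen atoms. The reactant is an open chain of five carbons, a diene that is an enol at C6 and an enol ether at C9. The drawing places C9 and the methyl group on the same side of the C6-C4 double bond, with the hydroxyl group on the opposite side. In this step the methoxy group changes its carbon, from C9 to C6, across C4. C9-O8 breaks and C6-O8 forms in the same step. C6-C4 drops to a single bond, and C9-C4 rises to a double bond. At the saddle point O8, C9, C4 and C6 form a ring of four atoms. The product is an allene: C9 now has double bonds to the methylene end and to C4, and C6 now bears four different groups, drawn as one definite hand. Both barriers are electronic energies in the gas phase, counted from the minimum at the reactant end of the path, on geometries from B3LYP-D3(BJ)/def2-SVP. 64.5 kcal/mol at B3LYP-D3(BJ)/def2-SVP, 62.4 kcal/mol at ωB97M-V/def2-TZVP: this step's barrier moves by -2.1 kcal/mol between the two. Over 302 steps of the class, computed alike, that change has a median of +0.7 kcal/mol; its middle eight tenths run from -1.5 kcal/mol to +4.4 kcal/mol: this step lies under the lower end of that span. Here the allowance outweighs the class's median move, +0.7 kcal/mol; the barrier at ωB97M-V/def2-TZVP of a next step computed alike is estimated by its barrier at B3LYP-D3(BJ)/def2-SVP with the class's median added, give or take 3.7 kcal/mol: of the steps counted, eight of ten or more bear that out. This step's own barriers, 64.5 kcal/mol at B3LYP-D3(BJ)/def2-SVP and 62.4 kcal/mol at ωB97M-V/def2-TZVP, differ by 2.1 kcal/mol; with the median added the sum reads 65.2 kcal/mol and misses by 2.8 kcal/mol: within the allowance; here the barrier at B3LYP-D3(BJ)/def2-SVP taken as it is lies nearer than the sum; the allowance is the longer of the span's two sides from the median, so a step beyond the end nearer the median can still lie within the allowance. The 302 steps counted include this step.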